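Which bonds does this step change, and between which atoms? In `C[C@H:5]1[S:3][CH:1]=[C:2]1C(F)F>>C/[CH:5]=[C:2](\C(F)F)[CH:1]=[S:3]`, a methyl group and one hydrogen sit on C5, a difluoromethyl group sits on C2, and one hydrogen sits on C1, while S3 carries no substituent. As drawn, from left to right, this step is a four-electron ring opening of a 2H-thiete. The left-hand molecule is a four-membered ring of three carbon atoms and one sulfur atom, with one carbon-carbon double bond. The right-hand molecule is an open chain, a thioaldehyde with a carbon-carbon double bond attached directly to its carbon-sulfur double bond. S3-C5 breaks and the ring opens. This is the one connection between atoms that is lost, and no pair of atoms is newly joined. On the product side, S3-C1 rises to a double bond, C2-C5 rises to a double bond, and C1-C2 drops to a single bond. C5 is drawn as a stereocentre on the left and as a double-bond carbon on the right, and the new C2-C5 double bond is drawn with the methyl group cis to the difluoromethyl group. The geometries, the harmonic frequencies and the energies all come from one level, B3LYP-D3(BJ)/def2-SVP in the gas phase; throughout this class one molecule becomes another; for both reaction energies the reactant side's energy is taken off the product side's: a difference between the reactant and the product, each at its lowest located minimum; 298.15 K, every species an ideal gas at 1 atm. For this step the calculation gives a reaction energy of -7.4 kcal/mol in electronic energy and of -8.4 kcal/mol in free energy: its correction is -1.0 kcal/mol. The entropy term alone comes to -1.0 kcal/mol: as many molecules leave as entered, and what changes is mostly vibration. Across all classes, over 14,077 computed steps in which one molecule becomes another (none larger than 26 non-hydrogen atoms), the median of the corrections is 0.0 kcal/mol and four in five fall between -1.7 kcal/mol and +2.8 kcal/mol; a step of an unknown class can go by its electronic reaction energy alone, give or take 2.8 kcal/mol. In this class by itself 52 steps are counted: a median correction of -0.9 kcal/mol, with four in five from -1.5 kcal/mol to -0.2 kcal/mol; this step lies inside that range. The class's rule gives a further step's reaction energy in free energy as its electronic reaction energy less 0.9 kcal/mol, give or take 0.7 kcal/mol, that range's farthest reach from its median; what the margin covers is the correction's spread, not the error of a reaction energy. On this step the coarser rule adds nothing: -7.4 kcal/mol against -8.4 kcal/mol computed, 1.0 kcal/mol apart, inside the coarser rule's margin of 2.8 kcal/mol. Worked with the class's median, -7.4 kcal/mol less 0.9 kcal/mol comes to -8.3 kcal/mol, 0.1 kcal/mol from the computed -8.4 kcal/mol, inside the class's margin of 0.7 kcal/mol; on this step the class's rule is the closer of the two.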